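Student: If I follow a computed barrier from electronic energy through to free energy, what happens to it along the way, and what do two unrelated rearrangements show when they are set side by side?

Tutor: Let us start with the bonds that form or break in each reaction. The first reaction is `C#C[c:8]1[cH:11]cn[nH:7]1>>C#C[C@@H:8]1[C+:11]=C[N-][NH:7]1`. C11-H11 breaks and C8-H11 forms. That is the whole list of bonds made and unmade as drawn: one hydrogen leaves a ring carbon and arrives at the ring carbon next to it. The starting molecule `C#C[c:8]1[cH:11]cn[nH:7]1` is a pyrazole, a five-membered ring of three carbon atoms and two neighbouring nitrogen atoms. C8 bears an ethynyl group and is bonded to C11 on one side and to N7 on the other. N7 is the nitrogen that carries a hydrogen of its own. Now look at the product, `C#C[C@@H:8]1[C+:11]=C[N-][NH:7]1`. C8 is drawn with four single bonds: to the ethynyl carbon, to the former H11, to C11 and to N7. It is marked as a stereocentre, which was not there at the start. C11 now bears no hydrogen and is drawn with a positive formal charge. The unlabelled ring nitrogen is drawn with a negative one. A single double bond is left in the ring, between C11 and the unlabelled carbon. The ethynyl group and the hydrogen on N7 are the same on both sides of the arrow. At the saddle point three of the four named atoms form a ring, and a bond that changes lies outside it.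

The second reaction is `C[C:12](N)([CH2:10]O)[CH2:3][O:1]N>>C[C:12](N)([O:1]N)[CH2:3][CH2:10]O`. C12-C10 breaks and C3-O1 breaks; C3-C10 forms and C12-O1 forms. The starting molecule is an open chain built around C12, a carbon with four different groups and no hydrogen. These groups are a methyl group, an amino group, the hydroxymethyl group whose carbon is C10, and the methylene C3. C3 in turn holds O1, and O1 bears a further amino group. In the reaction two groups trade places across the bond between C12 and C3, which itself stays. The hydroxymethyl group goes from C12 to C3, and the aminooxy group goes from C3 to C12. At the end C12 is bonded directly to O1, and C3 is linked to C10, so a two-carbon chain now leads from C12 to the hydroxyl group. At the saddle point the reacting atoms form a ring of four atoms.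

Where are the two alike, and where not? Each is a rearrangement within one molecule, and each product has the same atoms as its starting material. Beyond that the drawings part in many ways. One molecule is a ring with an alkyne on it, the other a saturated chain with amino and hydroxyl groups. One product is drawn with two formal charges, the other with none. One reaction moves a hydrogen atom, the other moves two groups through carbon and oxygen. Of these points the calculation's own bookkeeping picks out this: one or more of the bonds that form or break in the first reaction end at a hydrogen atom, in the second reaction none does; both start from one molecule and end as one.

Next come the barriers.

All barriers here stand at ωB97M-V/def2-TZVP on geometries from B3LYP-D3(BJ)/def2-SVP in the gas phase; each barrier is counted from the minimum at the reactant end of the path.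

The frequencies at B3LYP-D3(BJ)/def2-SVP give the zero-point and thermal terms; the temperature is 298.15 K.

From electronic energy to free energy, the first reaction's barrier in kcal/mol reads 84.9, 81.4 (zero-point energy added), 81.4 (enthalpy), 81.5 (free energy, harmonic, 1 atm), 81.4 (free energy, low modes after Grimme, 1 M).

From electronic energy to free energy, the second reaction's barrier in kcal/mol reads 83.3, 79.0 (zero-point energy added), 79.3 (enthalpy), 78.8 (free energy, harmonic, 1 atm), 78.7 (free energy, low modes after Grimme, 1 M).

What does the zero-point energy do to each barrier? Going from the opening entry to the next one, zero-point energy shifts the second reaction's barrier by -4.3 kcal/mol and the first reaction's by -3.5 kcal/mol; 0.8 kcal/mol lies between the two steps, and the lower one is the second reaction's. And what happens between enthalpy and free energy? In the calculation, from enthalpy to free energy (harmonic, 1 atm) the first reaction's barrier shifts by +0.1 kcal/mol and the second's by -0.5 kcal/mol: the two steps are about the same. The closing entry of each line also changes the standard state.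

From 1 atm to 1 M neither free-energy barrier moves: in each reaction one species becomes one saddle point.

How does each zero-point step stand among other computed reactions of its own kind? For the hydrogen shift, among the 2,900 computed reactions from one molecule with a hydrogen among the atoms whose bonds form or break the zero-point step has a median of -3.7 kcal/mol and its first and last tenth at -5.5 kcal/mol and -2.6 kcal/mol: the first reaction's, -3.5 kcal/mol, lies between these two tenths. For the exchange of the two groups, the second reaction's zero-point step, -4.3 kcal/mol, lies below the first tenth of the 4,051 computed reactions from one molecule with no hydrogen among the atoms whose bonds form or break: median -1.8 kcal/mol, first and last tenth -3.3 kcal/mol and -0.8 kcal/mol. Which barrier stands above the other at the two ends of the lines? Set end against end, in electronic energy the first reaction's barrier is the higher by 1.6 kcal/mol, in free energy (low modes after Grimme, 1 M) by 2.7 kcal/mol: the gap has grown by 1.1 kcal/mol. A count over many such pairs closes the comparison: against the run of pairs of this kind, of which 81 in 100 show it, the reaction with a hydrogen among the atoms whose bonds form or break does not have the lower zero-point step.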